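`CC(C)=[C:6]1[O:2][C:7](=O)[C@H:5]1C(=O)C(F)(F)F`

Which bonds have to be made and broken among C5, C6, C7 and O2 in `CC(C)=[C:6]1[O:2][C:7](=O)[C@H:5]1C(=O)C(F)(F)F>>CC(C)=[C:6]=[O:2].O=C(C(F)(F)F)[CH:5]=[C:7]=O`? As drawn, from left to right, this step is a [2+2] cycloreversion of a 4-alkylidene beta-lactone to two ketenes. Take the left side with me. The reactant `CC(C)=[C:6]1[O:2][C:7](=O)[C@H:5]1C(=O)C(F)(F)F` holds one four-membered ring, with one oxygen and three carbons in it. Where does that ring open? Two ring bonds break, C5-C6 and C7-O2. And what do you find on each ring atom? C6 carries a double bond out of the ring to a carbon with two methyl groups. C7 carries a carbonyl oxygen, and O2 is the ring oxygen. C5 carries one hydrogen and a trifluoroacetyl group, and it is drawn as a stereocentre. Now turn to the right side, where you find two molecules. The first, `CC(C)=[C:6]=[O:2]`, is the ketene with two methyl groups on its end carbon; C6 is its central carbon and O2 its oxygen. O2-C6 rises to a double bond. The second, `O=[C:7]=[CH:5]C(=O)C(F)(F)F`, is the ketene with a hydrogen and a trifluoroacetyl group on its end carbon; that end carbon is C5, and C7 is the central carbon. C5-C7 rises to a double bond. Is any pair of atoms newly joined? No. The energies are electronic, in the gas phase; the geometries come from B3LYP-D3(BJ)/def2-SVP and stay the same at both levels; by reaction energy is meant the difference between the separate, relaxed molecules of the two sides. For this step the calculation gives a reaction energy of 23.3 kcal/mol at B3LYP-D3(BJ)/def2-SVP and of 15.5 kcal/mol at B3LYP-D3(BJ)/def2-TZVP; the shift is -7.8 kcal/mol. In this class, with 54 steps counted, the same change of level shifts the reaction energy by -6.3 kcal/mol in the median, by -7.4 kcal/mol to -6.0 kcal/mol in eight of ten; this step is among those counted and lies under that span. For a further step in this class, the reaction energy at B3LYP-D3(BJ)/def2-TZVP is estimated as the one at B3LYP-D3(BJ)/def2-SVP less 6.3 kcal/mol; 1.1 kcal/mol is the margin (how far that span reaches from its median); it is the shift's spread that the margin measures: how near either level comes to the true value is another matter. For this step the rule yields 23.3 kcal/mol less 6.3 kcal/mol, that is 17.0 kcal/mol, against 15.5 kcal/mol at B3LYP-D3(BJ)/def2-TZVP, a gap of 1.5 kcal/mol, outside the margin. On the same geometries the more reliable ωB97M-V/def2-TZVP gives this step a reaction energy of +23.6 kcal/mol.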